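On the left of `C[C@:2]1(c2cccc([N+](=O)[O-])c2)[CH2:1][C:4](=O)[O:3]1>>C[C:2](c1cccc([N+](=O)[O-])c1)=[O:3].O=[C:4]=[CH2:1]`, C2 carries a methyl group and a phenyl ring with a nitro group meta to the point of attachment, and it is bonded as well to C1 and to O3. The nitrogen of that nitro group has a formal plus charge, and one of its oxygens a formal minus charge. C1 is a methylene carbon with two hydrogens. C4 holds a doubly bonded oxygen that has no label, and O3 has single bonds to C2 and to C4. The methyl group and the aryl ring both stand on C2, and C1 and C4 carry neither.

The step drawn here, read from left to right, is a [2+2] cycloreversion of a beta-lactone to a ketene and a carbonyl compound.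

What is on the left side? One molecule, with a ring of four members. Its C2 has four different partners, and the drawing fixes its configuration.

What stands on the right? Two separate molecules. `C[C:2](c1cccc([N+](=O)[O-])c1)=[O:3]` is a ketone, in which C2 has three partners: the methyl group, the aryl ring and a doubly bonded O3. It is a stereocentre no longer. `O=[C:4]=[CH2:1]` is the ketene, in which C4 is doubly bonded to C1 and to its unlabelled oxygen.

Which bonds are gone? Two bonds break, C1-C2 and O3-C4. These are the two ring bonds that link the atoms of one product to the atoms of the other.

Which bonds are new? No bond on the right joins a pair of atoms that was unbonded on the left. C1-C4 rises to a double bond, and C2-O3 rises to a double bond.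

A reaction energy is the difference between the separate, relaxed molecules of the two sides; the geometries come from B3LYP-D3(BJ)/def2-SVP and stay the same at both levels; the comparison is of electronic energies in the gas phase. For this step the calculation gives a reaction energy of 25.1 kcal/mol at M06-2X/def2-TZVP and of 26.8 kcal/mol at ωB97M-V/def2-TZVP: a shift of +1.7 kcal/mol. For this class (167 counted steps), the shift has its median at +1.6 kcal/mol; +1.0 kcal/mol to +2.1 kcal/mol holds eight of ten; among those counted, this step lies inside that span. With a further step of this class in hand, its reaction energy at M06-2X/def2-TZVP plus 1.6 kcal/mol stands for the one at ωB97M-V/def2-TZVP, allowing 0.6 kcal/mol, as far as that span reaches from the median; that margin is on the change of level alone. Worked on this step, 25.1 kcal/mol plus 1.6 kcal/mol makes 26.7 kcal/mol; the value computed at ωB97M-V/def2-TZVP is 26.8 kcal/mol; the difference, 0.1 kcal/mol, is inside the margin.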